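Question: which bonds change in the rearrangement `CC(C)(C)[C@@H:2]([O:8][CH:7]=[CH2:3])[CH:4]=[CH2:5]>>CC(C)(C)/[CH:2]=[CH:4]/[CH2:5][CH2:3][CH:7]=[O:8]`, and how high is the barrier of that step?

The new bond C3-C5 forms and O8-C2 breaks. Both changes take place inside one molecule, the allyl vinyl ether `[CH2:3]=[CH:7][O:8][C@@H:2]([CH:4]=[CH2:5])C(C)(C)C`. O8 links two carbon arms. On one side it is bonded to C7, which is joined by a double bond to the methylene end C3. On the other side it is bonded to C2, a stereocentre that bears one hydrogen, the tert-butyl group and C4, and C4 is joined by a double bond to the methylene end C5. Reading along the skeleton gives the chain C3, C7, O8, C2, C4, C5, six atoms long, with the two methylene ends at its termini. The new bond joins those termini, and the bond that breaks is the central one of the chain.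

Four further bonds change order in the same step. C7-O8 rises to a double bond and C3-C7 drops to a single bond, so the vinyl arm becomes an aldehyde, with O8 as its carbonyl oxygen. C2-C4 rises to a double bond and C4-C5 drops to a single bond, so the allyl arm becomes an alkene that bears the tert-butyl group on C2. The product is `CC(C)(C)/[CH:2]=[CH:4]/[CH2:5][CH2:3][CH:7]=[O:8]`, in which C7, C3, C5, C4 and C2 form one carbon chain, with the oxygen at one end and the tert-butyl group at the other. C2 is no stereocentre in the product, and its double bond to C4 is drawn trans. The transition state of this step is the saddle point at which the six reacting atoms form a ring, and the shape of that ring is a boat.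

Each number in a solvent rests on single points at the gas-phase geometries, in electronic energy at B3LYP-D3(BJ)/def2-SVP, and is set against the gas phase; the barrier is counted from the minimum at the reactant end of the path; up to 0.5 kcal/mol counts as about the same. The calculation finds a barrier of 29.2 kcal/mol in the gas phase for this rearrangement. In acetonitrile the conductor-like model lowers the barrier by 1.2 kcal/mol and SMD lowers it by 1.2 kcal/mol. In toluene the conductor-like model lowers the barrier by 0.6 kcal/mol and SMD lowers it by 0.9 kcal/mol. In the conductor-like model the barrier comes out 0.6 kcal/mol lower in acetonitrile than in toluene. Charges are IAO charges. The labelled atoms are C2, C3, C4, C5, C7 and O8 as drawn, the six atoms of the chain, and at them C3-C5 forms, O8-C2 breaks, C7-O8 and C2-C4 rise to double bonds, and C3-C7 and C4-C5 drop to single bonds. Signs aside, the labelled atoms bear about as much charge at the transition state as at the reactant end of the path. In every 100 steps computed alike whose labelled atoms bear about as much charge, signs aside, at the transition state, acetonitrile in the conductor-like model lowers the barrier in 51, raises it in 16 and leaves it about the same in 33: this step belongs to the 51 with the lower barrier; in SMD acetonitrile lowers this step's barrier.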